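A: Start from the drawing, `[H]/N=C(\N)[CH:3](/[N:2]=[N:6]/[H])[OH:5]`. C3 carries four things: the amidine carbon, H3, the hydroxyl oxygen O5 with H5 on it, and N2, which is doubly bonded to N6. N6 holds one hydrogen of its own.

B: And the product is `[H]/N=C(\N)[C:3]([NH:2][NH2:6])=[O:5]`. Both hydrogens have moved onto the two nitrogens?

A: Yes. C3-H3 breaks and N2-H3 forms. O5-H5 breaks and N6-H5 forms. C3-O5 rises to a double bond, and N2-N6 drops to a single bond. The amidine group on C3 is drawn alike on both sides of the arrow.

B: What do the reacting atoms look like at the saddle point?

A: They form a ring of six atoms there: C3, H3, N2, N6, H5 and O5.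

B: Before any energy, tell me the convention.

A: For everything that comes, the level is B3LYP-D3(BJ)/def2-SVP in the gas phase and the energies are given in electronic energy, unless something else is named; a barrier is counted from the minimum at the reactant end of the path. The other levels are single points on the saddle point and on the minima at both ends as optimised there.

B: Then my questions. How much does the barrier move when the level changes, and which way? And what does the dispersion term do?

A: The dispersion term is the place to begin: at B3LYP-D3(BJ)/def2-SVP, in electronic energy, the D3(BJ) dispersion term moves the barrier, counted from the minimum at the reactant end of the path, by 0.4 kcal/mol, which counts as about the same.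

B: What happens on going to another level?

A: In the calculation, going from B3LYP-D3(BJ)/def2-SVP to M06-2X/def2-TZVP//B3LYP-D3(BJ)/def2-SVP, in electronic energy in the gas phase, raises the barrier, counted from the minimum at the reactant end of the path, by 5.6 kcal/mol.

B: And the remaining one?

A: There, going from B3LYP-D3(BJ)/def2-SVP to ωB97M-V/def2-TZVP//B3LYP-D3(BJ)/def2-SVP, in electronic energy in the gas phase, raises the barrier, counted from the minimum at the reactant end of the path, by 4.6 kcal/mol.

B: Give me the barriers themselves, in that order of levels.

A: Side by side, with the saddle point and the minima on both sides kept as optimised at B3LYP-D3(BJ)/def2-SVP, the barrier in electronic energy above the minimum at the reactant end of the path in the gas phase comes to 30.4 kcal/mol at B3LYP-D3(BJ)/def2-SVP, 30.1 kcal/mol at B3LYP/def2-SVP, 36.0 kcal/mol at M06-2X/def2-TZVP and 35.1 kcal/mol at ωB97M-V/def2-TZVP.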